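How far along its path does the saddle point of this step lie, and does the step go with the others of its class?

Let us begin with the bonds that have to be made and broken in `C[N:1]([SiH3:5])[C:9](C1OCCO1)=[O:6]>>C/[N:1]=[C:9](\C1OCCO1)[O:6][SiH3:5]`: Si5-O6 forms and Si5-N1 breaks. The step drawn here, read from left to right, is a 1,3-shift of a silyl group from nitrogen to oxygen.

Now read the left side atom by atom. The reactant, `C[N:1]([SiH3:5])[C:9](=[O:6])C1OCCO1`, is an amide, and its nitrogen N1 has three partners: a methyl group, the silyl group with Si5, and the carbonyl carbon C9. Si5 carries three hydrogens, and N1 is its one other partner. C9 is double-bonded to O6 and singly bonded to N1, and its third partner is a carbon of a dioxolane ring. That ring carbon stands between the two ring oxygens and bears one hydrogen. The ring as drawn has five atoms, three carbons and two oxygens, and two of the carbons are methylene groups.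

Then the right side. The product, `C/[N:1]=[C:9](/[O:6][SiH3:5])C1OCCO1`, is an imidate with the silyl group on oxygen. Here O6 has two partners, C9 and Si5. C9-O6 drops to a single bond, and N1-C9 rises to a double bond. N1 now has two partners, the methyl group and C9. C9 still has three partners: N1, O6 and the ring carbon. The bonds to the methyl group and to the dioxolane ring are drawn alike on both sides.

Both sides hold the same atoms and neither carries a formal charge, so this is one molecule rearranging, with no second partner. The four atoms Si5, N1, C9 and O6 carry all the changes as drawn. The path of the calculation runs from the saddle point down to these two structures, one at each end.

How far a bond has come means the share that it has made of its change in Wiberg bond order between the path's two ends; energies are electronic, at B3LYP-D3(BJ)/def2-SVP, in the gas phase, counted from the minimum at the reactant end of the path. The step has a barrier of 14.8 kcal/mol and a reaction energy of +6.1 kcal/mol. The saddle point in numbers: Si5-O6 1.94 Å (bond order 0.45) and Si5-N1 2.03 Å (bond order 0.47). There the two forming and breaking bonds have come 52% of their way on the mean; in its class, 162 steps computed alike, the median is 52% and eight of ten lie between 48% and 54%: this step lies inside that span. These steps split at their median reaction energy, +4.6 kcal/mol: the less uphill half has its saddle points at a median of 50%, the other half at 53%: 3 points apart, the less uphill half the less far along, but step by step the tie is weak (a correlation of +0.47 between reaction energy and progress; under +0.50): in this class the two halves do not part clearly; this step is of the more uphill half. From class to class: of the 167 classes computed alike, the third whose median reaction energies are the most downhill (-107.9 kcal/mol to -35.0 kcal/mol) has its classes' saddle points at a median of 26%, the middle third 39%, the third at the uphill end (-7.8 kcal/mol to +38.4 kcal/mol) 51%; this step's class, at +4.6 kcal/mol, is of the last third; for related steps textbooks know this direction, the more downhill the earlier the saddle point, as the Hammond postulate. In this step's class the bonds have come within 4 points of the class's median in eight of ten or more of the steps: so much to allow for on a next step of the class.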